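`CC(=O)O/[CH:1]=[CH:5]\[CH:2]=[CH2:3].O=C1OC[CH:7]=[CH:9]1>>CC(=O)O[C@@H:1]1[CH:5]=[CH:2][CH2:3][C@H:9]2C(=O)OC[C@@H:7]12`

`CO/[CH:1]=[CH:5]\[CH:2]=[CH2:3].O=C1OC[CH:7]=[CH:9]1>>CO[C@H:1]1[CH:5]=[CH:2][CH2:3][C@@H:9]2C(=O)OC[C@H:7]12`

Each of the two reactions drawn here, read from left to right, is a Diels-Alder reaction.

One change separates the two structures: the acetoxy member has an acetoxy group on C1, the methoxy member a methoxy group, each bound through its oxygen. The rest of the drawing is shared. In both members the diene is a chain of four carbons, with double bonds at C1-C5 and C2-C3 joined by the single bond C2-C5, and C3 is a bare methylene end. The dienophile is one and the same molecule in both: a five-membered ring of a carbonyl carbon, a ring oxygen, a methylene carbon, C7 and C9, with a double bond at C7-C9. C9 is bound to the carbonyl carbon, C7 to the methylene carbon. Two bonds form, C3-C9 and C1-C7, and no bond breaks. C1-C5, C2-C3 and C7-C9 each drop to a single bond, and C2-C5 rises to a double bond. The changed group sits directly on a reacting atom: C1 is the carbon that takes the new bond to C7. Each product is a fused bicycle, in which a new ring of six atoms, C1, C5, C2, C3, C9 and C7, shares C7-C9 with the five-membered ring, and C1 keeps its acetoxy or methoxy group.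

Every barrier below is an electronic energy at B3LYP-D3(BJ)/def2-SVP; no lower barrier is named where the two lie within 1.0 kcal/mol; both members' barriers are counted from the separated molecules; both media use one set of geometries, optimised in the gas phase. In the gas phase one finds a barrier of 15.5 kcal/mol for the acetoxy member and of 16.6 kcal/mol for the methoxy member; the gap is 1.1 kcal/mol, and the lower barrier is the acetoxy member's. In a conductor-like polarizable continuum model of acetonitrile the calculation gives 16.6 kcal/mol for the acetoxy member and 17.5 kcal/mol for the methoxy member; the gap, 0.9 kcal/mol, is too close to call. The acetoxy member's barrier moves by +1.1 kcal/mol from the gas phase to the conductor-like model of acetonitrile, the methoxy member's by +0.9 kcal/mol; the methoxy member's barrier less the acetoxy member's makes a gap of +1.1 kcal/mol before the change and of +0.9 kcal/mol after, a move of 0.2 kcal/mol. Over 3,459 counted pairs, made of 3,704 reactions of this class, the median size of a barrier's move is 0.8 kcal/mol, that of a gap's move 0.4 kcal/mol; 1.0 kcal/mol or less is the move of eight gaps in ten; among the 2,014 pairs with a called gap in the gas phase the order is the same in the conductor-like model of acetonitrile for 1,714, the other way round for 3 and too close to call for 297; this pair is among those counted. Turning to a further pair of the class, carry the gap over from the gas phase to the conductor-like model of acetonitrile unchanged and allow 1.0 kcal/mol, which covers eight cases of ten; against a gap's 0.4 kcal/mol, a barrier's own median move is 0.8 kcal/mol: twice as much or more; these numbers are on the change of medium alone, not on how true the continuum model is. This pair's gap moves by 0.2 kcal/mol, within the allowance of 1.0 kcal/mol; the order of the two is called in the gas phase and too close to call in the conductor-like model of acetonitrile.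

How often such an estimate holds was counted on some computed cases of the class; for further cases it may hold less often.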